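Methyl groups and a cyclic acetal are what sit on or next to the reacting atoms in the step as drawn: `C[C:2](=[O:4])[C:3](C1OCCO1)=[C:1]=[O:6].C[C:5]#[C:10]C>>C[c:2]1[o:4][c:5](C)[c:10](C)[c:1](=[O:6])[c:3]1C1OCCO1`. The step drawn here, read from left to right, is a [4+2] cycloaddition of an alpha-oxoketene with an alkyne to a 4H-pyran-4-one.

On the oxoketene `C[C:2](=[O:4])[C:3](=[C:1]=[O:6])C1OCCO1`, C2 is a ketone carbon: it carries a methyl group, a double bond to O4 and a single bond to C3. C3 holds a double bond to C1 and carries the acetal substituent. That substituent is a five-membered ring of two oxygens, two methylene carbons and one further carbon, and it is attached through that carbon, which lies between the two oxygens and bears one hydrogen. C1 is the ketene carbon, with double bonds to C3 and O6 and no substituent of its own. Read along the chain, O4, C2, C3 and C1 make up two double bonds joined by the single bond C2-C3.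

The alkyne `C[C:5]#[C:10]C` is symmetric as drawn: C5 and C10 are the two ends of the triple bond, and each carries one methyl group. Only the labels tell them apart. C5 is the end that bonds to O4, and C10 is the end that bonds to the ketene carbon.

Two bonds form: O4-C5 and C1-C10. In the same step, C5-C10 drops from a triple to a double bond, O4-C2 drops to a single bond, C3-C1 drops to a single bond, and C2-C3 rises to a double bond.

New in the product `C[c:5]1[o:4][c:2](C)[c:3](C2OCCO2)[c:1](=[O:6])[c:10]1C` is a six-membered ring with O4 as its one ring oxygen and C1 as a ring carbonyl carbon carrying O6, while C2, C5 and C10 each keep their methyl group and C3 its acetal.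

Barriers from the separated molecules, in electronic energy, in the gas phase, on geometries optimised at B3LYP-D3(BJ)/def2-SVP. This step's barrier is 16.3 kcal/mol at B3LYP-D3(BJ)/def2-SVP and 23.9 kcal/mol at ωB97M-V/def2-TZVP: it moves by +7.6 kcal/mol. The 127 steps of its class computed alike show +7.4 kcal/mol in the median for that change, eight of ten between +6.1 kcal/mol and +8.2 kcal/mol: this step lies inside that span. What to allow for on a next step of this class computed alike: 1.3 kcal/mol around the barrier at B3LYP-D3(BJ)/def2-SVP with the class's median added, as in eight of ten or more of these steps. For this step too the sum came within the allowance: 23.7 kcal/mol, 0.2 kcal/mol from its barrier at ωB97M-V/def2-TZVP; with nothing added the two barriers lie 7.6 kcal/mol apart; this step is itself among the 127 steps counted.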